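`N/[N:9]=[CH:4]\N.C[C:5](=O)[OH:6]`

Student: How much does the barrier of this step depend on the level at which it is evaluated?

Tutor: Begin with the ring in which the bonds change. At the saddle point the reacting atoms N9, C4, O6 and C5 form a ring of four atoms. You can read this off the reaction as drawn: `N/[N:9]=[CH:4]\N.C[C:5](=O)[OH:6]>>C[C:5](=O)[N:9](N)[CH:4](N)[OH:6]`. The amidrazone `N/[N:9]=[CH:4]\N` holds a double bond between C4 and N9. Acetic acid, `C[C:5](=O)[OH:6]`, holds the hydroxyl oxygen O6 on its carbonyl carbon C5. In the product `C[C:5](=O)[N:9](N)[CH:4](N)[OH:6]` the acetyl group stands on N9 and the hydroxyl group on C4. So N9-C5 forms, C4-O6 forms, and C5-O6 breaks, while C4-N9 drops to a single bond. The hydroxyl group keeps its hydrogen throughout; it moves as a whole from the one carbon to the other.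

The saddle point and the minima on both sides were optimised at B3LYP-D3(BJ)/def2-SVP in the gas phase, and every other level is a single point on those structures. That leaves the questions open. How high is the barrier at the level of the geometries? What does each of the other levels make of it? Which way, and by how much, does each differ from the starting value?

A word on conventions comes before any energy: barriers are counted from the separated molecules; unless something else is named they are given in electronic energy, in the gas phase, at B3LYP-D3(BJ)/def2-SVP.

Now the barriers, one level after another: keeping the structures of the saddle point and of the minima on both sides as B3LYP-D3(BJ)/def2-SVP gave them, the barrier in electronic energy above the separated molecules in the gas phase is 30.4 kcal/mol at B3LYP-D3(BJ)/def2-SVP, 36.1 kcal/mol at B3LYP/def2-SVP, 37.6 kcal/mol at M06-2X/def2-TZVP and 34.6 kcal/mol at ωB97M-V/def2-TZVP.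

Next come the shifts against the level of the geometries, in the same order. Leaving out the dispersion term comes to this: going from B3LYP-D3(BJ)/def2-SVP to B3LYP/def2-SVP//B3LYP-D3(BJ)/def2-SVP, in electronic energy in the gas phase, raises the barrier, counted from the separated molecules, by 5.6 kcal/mol. For the next level, going from B3LYP-D3(BJ)/def2-SVP to M06-2X/def2-TZVP//B3LYP-D3(BJ)/def2-SVP, in electronic energy in the gas phase, raises the barrier, counted from the separated molecules, by 7.2 kcal/mol. For the remaining level, going from B3LYP-D3(BJ)/def2-SVP to ωB97M-V/def2-TZVP//B3LYP-D3(BJ)/def2-SVP, in electronic energy in the gas phase, raises the barrier, counted from the separated molecules, by 4.2 kcal/mol.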